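Start with what you can read off the drawing, `C/[CH:5]=[CH:2]/[CH:4]=[CH:1]/Cl.N#C[C:6]#[CH:3]>>C[C@@H:5]1[CH:2]=[CH:4][C@H:1](Cl)[C:6](C#N)=[CH:3]1`, and with the groups on or next to the reacting atoms. The step drawn here, read from left to right, is a Diels-Alder reaction with an alkyne as the dienophile. What does the diene carry? It is a chain of four carbons, C5, C2, C4 and C1, with double bonds at C5-C2 and C4-C1, both drawn trans. The reacting atoms of this chain are its two ends: C5 bears a methyl group and one hydrogen, C1 bears a chlorine and one hydrogen, and C2 and C4 between them bear one hydrogen each. And the alkyne? Its triple bond joins C6 and C3. C6 bears the cyano group and C3 bears a hydrogen. Which ends meet? The drawing pairs C5 with C3 and C1 with C6, so the methyl-bearing end of the diene meets the hydrogen-bearing carbon of the alkyne, and the chlorine-bearing end meets the cyano-bearing carbon. Two bonds form, C5-C3 and C1-C6. Three bonds of the starting molecules lose order in the same step: C5-C2 drops to a single bond, C4-C1 drops to a single bond, and C3-C6 drops to a double bond. C2-C4, the single bond in the middle of the diene, rises to a double bond. What is new in the product? A ring of six carbons, closed by those two new bonds. The chlorine on C1 and the cyano group on C6 now stand on neighbouring ring atoms, and C5 and C1 are drawn as stereocentres. Both barriers count from the separated molecules, at B3LYP-D3(BJ)/def2-SVP in the gas phase, with geometries and harmonic frequencies of that level; in this class two molecules meet at the saddle point. Zero-point energy is what a molecule's vibrations keep at absolute zero; a barrier takes in its change from starting point to saddle point. A correction of +1.1 kcal/mol leads from 13.1 kcal/mol in electronic energy to 14.2 kcal/mol with zero-point energy. 78 reactions counted for the class: a median correction of +1.0 kcal/mol, four in five between +0.6 kcal/mol and +1.2 kcal/mol. A margin of 0.4 kcal/mol around the electronic barrier plus 1.0 kcal/mol took in at least four in five of these reactions: keep it for a further reaction. 13.1 kcal/mol plus 1.0 kcal/mol makes 14.1 kcal/mol; computed: 14.2 kcal/mol; the gap, 0.1 kcal/mol, lies inside the margin. On the same geometries the more reliable ωB97M-V/def2-TZVP gives this step an electronic barrier of 20.3 kcal/mol.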